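The forecaster thought at once of a hydrogen hopping from a ring carbon to the ring nitrogen next to it. The starting material is `C[C@@H](O)[C@H]1[CH2:8][NH:9]1`, a three-membered ring of two carbons and one nitrogen, with a hydroxyethyl group on the substituted ring carbon. The other ring carbon, C8, carries the hydrogen H8. As drawn, C8-H8 breaks and N9-H8 forms, and what is left is `C[C@@H](O)[C@H]1[CH-:8][NH2+:9]1`, with a formal negative charge on C8 and a formal positive charge on N9.

The forecaster pictured a tight arrangement in which H8 would bridge C8 and N9 at an acute angle. It reasoned that both partial bonds would be bent away from the directions they like. The forecaster argued that the separated charges of the product would find no solvent to steady them. It thought that the negative carbon would have no substituent able to spread its charge, and that the hydroxyethyl group would sit too remote to help. Protonating the nitrogen was expected to repay only part of that cost. The product should therefore lie high above the starting material, and the forecaster inferred that the transition state would come late. From a late position it expected the bond from carbon to hydrogen to be stretched a good way and the bond from nitrogen to hydrogen to be close to its finished length. The forecaster concluded that the barrier would be very high.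

Now to the optimised structures, beginning with the geometry. The bond being given up starts from a C8-H8 distance of 1.09 Å at the reactant end of the path. The saddle point has a C8-H8 distance of 1.42 Å at the transition state. On this carbon end of the transfer, the forecast of 1.40 Å for C8-H8 is 0.02 Å shorter than the calculated value and counts as a hit. At the nitrogen end the same structure shows an N9-H8 distance of 1.16 Å, and the finished bond comes to an N9-H8 distance of 1.02 Å at the product end of the path. The blind forecast of 1.25 Å for N9-H8 at the transition state is 0.09 Å longer than the calculated value and counts as a hit.

How far along is the transfer at that point? A word on definitions is needed here: charges are IAO charges and bond orders are Wiberg bond orders in the IAO basis. In these terms N9-H8 stands at 63% of its change in bond order at the transition state, and C8-H8 stands at 64% of its change in bond order. Concerning where the saddle point sits on the path, the blind forecast that the transition state would be late holds: the saddle point is late.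

That leaves the height of the climb. As a convention, energies are given in electronic energy at B3LYP-D3(BJ)/def2-SVP in the gas phase, unless something else is named, and a barrier is counted from the minimum at the reactant end of the path. The product end of the path corresponds to a reaction energy in electronic energy between the minima at the two ends of the path at B3LYP-D3(BJ)/def2-SVP in the gas phase that comes to 46.3 kcal/mol. For the hydrogen shift itself the calculation finds a barrier of 71.9 kcal/mol in electronic energy above the minimum at the reactant end of the path at B3LYP-D3(BJ)/def2-SVP in the gas phase. Against that figure, the blind forecast of 75.0 kcal/mol for the barrier in electronic energy above the minimum at the reactant end of the path at B3LYP-D3(BJ)/def2-SVP in the gas phase lies 3.1 kcal/mol over the calculated value.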